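`CC[N:2]=[N+:6]=[N-:7].N#C[C:5]#[C:4]C#N>>CC[n:2]1[n:6][n:7][c:4](C#N)[c:5]1C#N`

`Fc1ccc([N:2]=[N+:6]=[N-:7])cc1.N#C[C:5]#[C:4]C#N>>N#C[c:5]1[n:2](-c2ccc(F)cc2)[n:6][n:7][c:4]1C#N`

The two reactions shown share their class: either one, taken from left to right as drawn, is a 1,3-dipolar cycloaddition of an azide to an alkyne.

The ethyl member and the 4-fluorophenyl member differ at one position, the group on N2: an ethyl group in the ethyl member, a 4-fluorophenyl group in the 4-fluorophenyl member. The left-hand side of each member holds two molecules. One is the azide, a chain of the three nitrogens N2, N6 and N7, with the group on N2 and formal charges drawn on N6 (plus) and N7 (minus). The other is the alkyne, in which C5 and C4 are joined by a triple bond and each of these two carbons carries a cyano group. The right-hand side of each member holds one molecule, with a five-membered ring of three nitrogens and two carbons. Two bonds stand there that the left-hand side lacks: N2-C5 and N7-C4, which close the ring. Between the labelled atoms none is gone; C5-C4, N2-N6 and N6-N7 are now ring bonds, and the formal charges are gone. The changed group sits directly on an atom whose bonds change, N2, on both sides; on the right-hand side N2 is a ring nitrogen next to C5. In the ethyl member the methylene carbon is bonded to N2. In the 4-fluorophenyl member a carbon of the benzene ring is bonded to N2, and the fluorine stands further off, on the para carbon of that ring.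

Reactants and products keep the structures optimised at B3LYP-D3(BJ)/def2-SVP, at whichever level their energy is computed; either member's reaction energy is a difference between the separate, relaxed molecules of the two sides: right-hand side less left-hand side; lower means more negative or less positive, and a lower member is named only where the two differ by more than 1.0 kcal/mol; the four reaction energies are electronic energies, computed for the gas phase. The reaction energies at B3LYP-D3(BJ)/def2-SVP are -71.6 kcal/mol (the ethyl member) and -65.4 kcal/mol (the 4-fluorophenyl member), so that the ethyl member lies 6.2 kcal/mol lower. At ωB97M-V/def2-TZVP the reaction energy of the ethyl member is -77.2 kcal/mol and that of the 4-fluorophenyl member -71.5 kcal/mol: a difference of 5.7 kcal/mol, and the ethyl member lies lower. The difference, the 4-fluorophenyl member's reaction energy less the ethyl member's, is itself a reaction energy: that of a formal exchange, the 4-fluorophenyl member's reaction run forwards and the ethyl member's run backwards. Between B3LYP-D3(BJ)/def2-SVP and ωB97M-V/def2-TZVP the shifts in reaction energy are -5.6 kcal/mol for the ethyl member, -6.1 kcal/mol for the 4-fluorophenyl member; the difference reads +6.2 kcal/mol at B3LYP-D3(BJ)/def2-SVP and +5.7 kcal/mol at ωB97M-V/def2-TZVP and so changes by 0.5 kcal/mol. Within the class (697 counted pairs from 504 reactions), the median sizes are 0.6 kcal/mol for the shift of a reaction energy and 0.4 kcal/mol for the change of a difference; in eight pairs out of ten the change stays at 0.8 kcal/mol or less; 438 pairs can be ranked at B3LYP-D3(BJ)/def2-SVP, and at ωB97M-V/def2-TZVP the ranking is unchanged in 398, reversed in none and lost, as too close, in 40; this pair is one of the pairs counted for the class. Looking ahead to the next pair of this class, estimate the difference at ωB97M-V/def2-TZVP by the one at B3LYP-D3(BJ)/def2-SVP; eight times out of ten the two lie within 0.8 kcal/mol; the lower member stays the lower in 398 of 438 pairs that can be ranked; a difference changes by 0.4 kcal/mol in the median, a reaction energy on its own shifts by 0.6 kcal/mol: more, though not twice as much; the 0.8 kcal/mol reflects how the differences scatter, not how accurate either level is. This pair: a change of 0.5 kcal/mol in the difference, within the 0.8 kcal/mol that covers eight pairs in ten; and the ethyl member keeps the lower reaction energy from B3LYP-D3(BJ)/def2-SVP to ωB97M-V/def2-TZVP.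

How often such an estimate holds was counted on some computed cases of the class; for further cases it may hold less often.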